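`Br[C:4]([CH:2]=[CH2:9])=[CH2:3].Fc1cccc(C[CH:6]=[O:7])c1`

Bromine sits on C4 of the diene, next to the methylene end C3 and to C2, which carries the methylene end C9. The aldehyde carbon C6 carries a benzyl group with a fluorine on its ring, and C6 is double-bonded to O7. The reaction as drawn is `Br[C:4]([CH:2]=[CH2:9])=[CH2:3].Fc1cccc(C[CH:6]=[O:7])c1>>Fc1cccc(C[C@H:6]2[CH2:3][C:4](Br)=[CH:2][CH2:9][O:7]2)c1`. The step drawn here, read from left to right, is a hetero-Diels-Alder reaction of a diene with a heterodienophile.

Two bonds form, C3-C6 and C9-O7, and a ring of six atoms closes. C6-O7 drops to a single bond, C3-C4 drops to a single bond, C2-C9 drops to a single bond, and C4-C2 rises to a double bond. The reacting atoms form a ring of six atoms at the transition state, on the exo path.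

From these structures the forecaster reasoned that the carbonyl group should be a poor partner because its pi bond would be strong. The forecaster judged that the bromine would give the rate little help. The forecaster expected a barrier above that of an all-carbon Diels-Alder reaction. It reasoned that trading two pi bonds for two sigma bonds should release energy. It expected a smaller release than in an all-carbon Diels-Alder reaction because the carbonyl pi bond would be strong.

For the energies that follow, unless the sentence names something else, read every energy as electronic energy at ωB97M-V/def2-TZVP on geometries from B3LYP-D3(BJ)/def2-SVP in the gas phase and every barrier as measured from the separated molecules. The calculation finds a barrier of 23.7 kcal/mol at ωB97M-V/def2-TZVP//B3LYP-D3(BJ)/def2-SVP in the gas phase, in electronic energy, above the separated molecules. The blind forecast of 30.0 kcal/mol for the barrier in electronic energy above the separated molecules at ωB97M-V/def2-TZVP//B3LYP-D3(BJ)/def2-SVP in the gas phase came out 6.3 kcal/mol too high.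

Counting can also start from the complex, which gives a barrier of 28.1 kcal/mol at ωB97M-V/def2-TZVP//B3LYP-D3(BJ)/def2-SVP in the gas phase, in electronic energy, above the complex of the two partners. Counted from the complex of the two partners the barrier in electronic energy at B3LYP-D3(BJ)/def2-SVP in the gas phase is 6.7 kcal/mol higher than counted from the separated molecules. One caution: in a basis of this size each partner borrows the other's basis functions once the two are close, which lowers the complex and the transition state by a few kcal/mol against the separated molecules (basis-set superposition).

The same geometries can be taken to other levels of theory. The barrier in electronic energy above the separated molecules in the gas phase, always with the saddle point and the minima on both sides as optimised at B3LYP-D3(BJ)/def2-SVP, comes to 17.3 kcal/mol at B3LYP-D3(BJ)/def2-SVP, 21.8 kcal/mol at B3LYP-D3(BJ)/def2-TZVP, 19.6 kcal/mol at M06-2X/6-31G(d) and 23.7 kcal/mol at ωB97M-V/def2-TZVP. Each of the other levels can be set against the geometry's own. With B3LYP-D3(BJ)/def2-SVP as the reference, B3LYP-D3(BJ)/def2-TZVP//B3LYP-D3(BJ)/def2-SVP gives a barrier, counted from the separated molecules, that is 4.5 kcal/mol higher, in electronic energy in the gas phase. With B3LYP-D3(BJ)/def2-SVP as the reference, M06-2X/6-31G(d)//B3LYP-D3(BJ)/def2-SVP gives a barrier, counted from the separated molecules, that is 2.3 kcal/mol higher, in electronic energy in the gas phase.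

Continuum solvent enters last. Going from the gas phase to a conductor-like polarizable continuum model of acetonitrile at B3LYP-D3(BJ)/def2-SVP, in electronic energy, raises the barrier, counted from the separated molecules, by 2.0 kcal/mol, and going from the gas phase to the SMD (solvation model based on density) continuum model of acetonitrile at B3LYP-D3(BJ)/def2-SVP, in electronic energy, raises the barrier, counted from the separated molecules, by 1.6 kcal/mol. Toluene supplies the remaining pair: going from the gas phase to a conductor-like polarizable continuum model of toluene at B3LYP-D3(BJ)/def2-SVP, in electronic energy, raises the barrier, counted from the separated molecules, by 1.1 kcal/mol, and going from the gas phase to the SMD (solvation model based on density) continuum model of toluene at B3LYP-D3(BJ)/def2-SVP, in electronic energy, raises the barrier, counted from the separated molecules, by 1.1 kcal/mol.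

The step has a reaction energy of -29.7 kcal/mol at ωB97M-V/def2-TZVP//B3LYP-D3(BJ)/def2-SVP in the gas phase, in electronic energy, between the separate, relaxed molecules of the two sides. The blind forecast of -16.0 kcal/mol for the reaction energy in electronic energy between the separate, relaxed molecules of the two sides at ωB97M-V/def2-TZVP//B3LYP-D3(BJ)/def2-SVP in the gas phase came out 13.7 kcal/mol too high. The path shows a reaction energy of -25.3 kcal/mol at ωB97M-V/def2-TZVP//B3LYP-D3(BJ)/def2-SVP in the gas phase, in electronic energy, between the minima at the two ends of the path. It also shows a reaction energy of -23.3 kcal/mol at B3LYP-D3(BJ)/def2-SVP in the gas phase, in electronic energy, between the minima at the two ends of the path.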